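In `CC(=O)[N-:7]/[N+:3](C)=[N:5]/C.C/[CH:1]=[CH:4]/CC#N>>CC(=O)[N:7]1[N:3](C)[N:5](C)[C@@H:1](C)[C@@H:4]1CC#N`, the terminal nitrogen N7 carries an acetyl group, the central nitrogen N3 carries a methyl group and the other terminal nitrogen N5 also carries a methyl group; on the alkene, C1 bears a methyl group and C4 a cyanomethyl group. The step drawn here, read from left to right, is a 1,3-dipolar cycloaddition of an azimine to an alkene. N5-C1 and N7-C4 form as new bonds, while N5-N3 and C1-C4 each drop to a single bond. The product is a saturated five-membered ring of three nitrogens and two carbons.

The forecaster reasoned that neither alkene substituent would lower the barrier much, since the methyl group would donate only weakly and a methylene would insulate the cyano group. The forecaster argued that the dipole would lose the delocalization of its negative charge into the acetyl carbonyl, and that this loss should raise the barrier somewhat. The forecaster judged that the electronic barrier would depend mainly on the distortion needed to bring the two termini into bonding distance. The forecaster reasoned that two new nitrogen-carbon sigma bonds would make the step release energy. The weak nitrogen-nitrogen single bonds of the ring and the lost acetyl conjugation were expected to limit that release.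

Barriers are counted from the separated molecules; unless something else is named they are given in electronic energy, in the gas phase, at ωB97M-V/def2-TZVP//B3LYP-D3(BJ)/def2-SVP. For the exo transition state, the calculation gives a 13.4 kcal/mol barrier in electronic energy above the separated molecules at ωB97M-V/def2-TZVP//B3LYP-D3(BJ)/def2-SVP in the gas phase. The blind forecast of 18.0 kcal/mol for the barrier in electronic energy above the separated molecules at ωB97M-V/def2-TZVP//B3LYP-D3(BJ)/def2-SVP in the gas phase was 4.6 kcal/mol too high.

The zero-point term brings a 15.3 kcal/mol barrier in electronic energy with zero-point energy above the separated molecules at ωB97M-V/def2-TZVP//B3LYP-D3(BJ)/def2-SVP in the gas phase. Next comes a 14.4 kcal/mol barrier in enthalpy above the separated molecules at ωB97M-V/def2-TZVP//B3LYP-D3(BJ)/def2-SVP in the gas phase. The free energy of activation is the free-energy difference between the saddle point and the reactants in their standard state, the quantity that enters a rate constant. The free-energy series opens with a 29.6 kcal/mol barrier in free energy (harmonic, 1 atm) above the separated molecules at ωB97M-V/def2-TZVP//B3LYP-D3(BJ)/def2-SVP in the gas phase. Going from electronic energy to free energy (harmonic, 1 atm) at B3LYP-D3(BJ)/def2-SVP in the gas phase raises the barrier, counted from the separated molecules, by 16.2 kcal/mol. The treatment of low modes after Grimme brings a 29.9 kcal/mol barrier in free energy (low modes after Grimme, 1 atm) above the separated molecules at ωB97M-V/def2-TZVP//B3LYP-D3(BJ)/def2-SVP in the gas phase. The change of standard state brings a 27.7 kcal/mol barrier in free energy (harmonic, 1 M) above the separated molecules at ωB97M-V/def2-TZVP//B3LYP-D3(BJ)/def2-SVP in the gas phase. With both changes in place, the climb stands at a 28.0 kcal/mol barrier in free energy (low modes after Grimme, 1 M) above the separated molecules at ωB97M-V/def2-TZVP//B3LYP-D3(BJ)/def2-SVP in the gas phase.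

Across the methods, the barrier in electronic energy above the separated molecules in the gas phase, always with the saddle point and the minima on both sides as optimised at B3LYP-D3(BJ)/def2-SVP, comes to 5.5 kcal/mol at B3LYP-D3(BJ)/def2-SVP, 8.7 kcal/mol at M06-2X/6-31G(d), 10.1 kcal/mol at PBE0-D3(BJ)/def2-TZVP and 13.4 kcal/mol at ωB97M-V/def2-TZVP. For the first alternative, in electronic energy in the gas phase, the change from B3LYP-D3(BJ)/def2-SVP to M06-2X/6-31G(d)//B3LYP-D3(BJ)/def2-SVP raises the barrier, counted from the separated molecules, by 3.3 kcal/mol. For the second, in electronic energy in the gas phase, the change from B3LYP-D3(BJ)/def2-SVP to PBE0-D3(BJ)/def2-TZVP//B3LYP-D3(BJ)/def2-SVP raises the barrier, counted from the separated molecules, by 4.7 kcal/mol.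

The step ends at a reaction energy of -49.3 kcal/mol in electronic energy between the separate, relaxed molecules of the two sides at ωB97M-V/def2-TZVP//B3LYP-D3(BJ)/def2-SVP in the gas phase. The blind forecast of -31.0 kcal/mol for the reaction energy in electronic energy between the separate, relaxed molecules of the two sides at ωB97M-V/def2-TZVP//B3LYP-D3(BJ)/def2-SVP in the gas phase was 18.3 kcal/mol too high. The path shows a reaction energy of -31.1 kcal/mol in electronic energy between the minima at the two ends of the path at ωB97M-V/def2-TZVP//B3LYP-D3(BJ)/def2-SVP in the gas phase. It also shows a reaction energy of -26.5 kcal/mol in electronic energy between the minima at the two ends of the path at B3LYP-D3(BJ)/def2-SVP in the gas phase.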